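In `CC[C:7]#[N+:4][N-:9]C.C[C:6]#[C:3]Br>>CC[c:7]1[n:4][n:9](C)[c:6](C)[c:3]1Br` you have two bonds to make, C7-C3 and N9-C6, and two triple bonds to give up, C7-N4 and C3-C6. As drawn, from left to right, this step is a 1,3-dipolar cycloaddition of a nitrile imine to an alkyne. What stands on the left? The nitrile imine `CC[C:7]#[N+:4][N-:9]C` has its formal positive charge on N4 and its formal negative charge on N9. An ethyl group sits on C7, the carbon triply bonded to N4, and a methyl group sits on N9. The alkyne `C[C:6]#[C:3]Br` has a methyl group on C6 and a bromine atom on C3. And on the right? You find one neutral molecule, `CC[c:7]1[n:4][n:9](C)[c:6](C)[c:3]1Br`, with no formal charges left. How large is its ring? It has five atoms, three carbons and two nitrogens. What does each new bond join? C7-C3 links the carbon with the ethyl group to the carbon with the bromine atom. N9-C6 links the nitrogen with its methyl group to the carbon with the other methyl group. N4 bears no group at all, and its ring neighbours are C7 and N9. Does any atom leave its partner? None does, and the two former triple bonds are both ring bonds in the product. The energies are electronic, in the gas phase; one set of geometries, optimised at B3LYP-D3(BJ)/def2-SVP, serves both levels; reaction energies are differences between the separate, relaxed molecules of the two sides. The reaction energy of this step is -113.4 kcal/mol at M06-2X/def2-TZVP, -118.3 kcal/mol at ωB97M-V/def2-TZVP, a shift of -4.9 kcal/mol. Among the 384 steps counted for this class, the shift has its median at -4.0 kcal/mol; -5.1 kcal/mol to -3.1 kcal/mol holds eight of ten; this step is among those counted and lies inside that span. On a further step of the class, the class's rule gives its reaction energy at ωB97M-V/def2-TZVP as the one at M06-2X/def2-TZVP less 4.0 kcal/mol, allowing 1.1 kcal/mol, that span's farthest reach from its median; it is the shift's spread that the margin measures: how near either level comes to the true value is another matter. This step by the rule: -113.4 kcal/mol less 4.0 kcal/mol comes to -117.4 kcal/mol; the value computed at ωB97M-V/def2-TZVP is -118.3 kcal/mol; 0.9 kcal/mol apart, inside the margin.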